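`[c:10]1(cn[nH:9][c:2]1[NH:8][C:4](=[O:5])[C@H:3]1[C@@H:1]([C@@H]2CC[C@H]1[O:7]2)C(O)=O)C(OCC)=O`

The molecule holds a pyrazole ring and a cyclohexane ring bridged across by O7, and an amide chain, C2-N8-C4, joins them: N8 sits on ring carbon C2 of the pyrazole, and carbonyl carbon C4 sits on ring carbon C3 of the bridged ring. The structure is `[c:10]1(cn[nH:9][c:2]1[NH:8][C:4](=[O:5])[C@H:3]1[C@@H:1]([C@@H]2CC[C@H]1[O:7]2)C(O)=O)C(OCC)=O`. The step is a turn about the bond from carbon to nitrogen in an N-aryl amide. One drawing serves both start and end: the bonds stay intact, and only the arrangement about them alters. On N8 stand H8 and the pyrazole, through C2; on C4 stand O5 and the bridged ring, through C3. The pyrazole carries H9 on the ring nitrogen bonded to C2, and an ethyl ester on C10, the other neighbour of C2. The bridged ring carries a carboxylic acid on C1, the neighbour of C3, and O7 links the bridgehead carbons, one of which is bonded to C3. A neural network potential named OrbMol v2 provided both geometries and energies. The drawing leaves several matters open. Does the turn stay confined to C4-N8, or do neighbouring bonds join it? Does N8 keep its bonds in a single plane at the top? Which oxygen does H9 face along the way, O5 of the amide or the bridging O7? How far above the start do the saddle point and the end lie? C2 and H8 trade places: C2 is on the side of O5 at the start, H8 at the end. The torsion O5-C4-N8-H8 goes from about 180° at the start to 75° in the transition state and to about 15° at the end, and the torsion O5-C4-N8-C2 is about 0° at the start, -57° at the transition state and about -160° at the end. At the saddle point both groups on N8 lean toward O5, one on each face of the carbonyl plane. The bonds at the centre of the motion read as follows. C4-N8 runs from 1.37 Å at the start to 1.45 Å at the saddle point and to 1.38 Å at the end. The angle sum at N8 goes from 360° at the start to about 340° in the transition structure and to 360° at the end. At the start C4-C3 is 1.52 Å, at the transition state 1.51 Å, at the end 1.52 Å. The pyrazole hydrogen H9 tracks the passage of the ring from one oxygen to the other. H9···O5 passes from 2.1 Å at the start to 3.1 Å in the transition state and to 4.3 Å at the end. H9···O7 comes to 2.3 Å in the transition state, against 5.3 Å at the start and 1.8 Å at the end. The potential imitates ωB97M-V in def2-TZVPD. A turn about C2-N8 comes with the motion: the twist about C2-N8 (zero when flat) moves from about 0° through about 35° at the saddle to about 15°. The group joined through C4-C3 turns as well: the torsion N8-C4-C3-C1 reads -162° at the saddle point, against about 180° at the start and about -120° at the end. The energies complete the account. The scale is gas-phase electronic energy, from the starting form. The rotation requires a climb of 18.0 kcal/mol to the saddle point. The barrier comes from one starting conformer. The step ends 12.6 kcal/mol above its start, and the end form faces a barrier of 5.4 kcal/mol for the way back. Just one of the two ways over the top was computed.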